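`C[C@@H](O)[C@@H]1[O:5][CH2:6][CH2:2]1`

Which bonds have to be made and broken among C2, C6, H6 and O5 in `C[C@@H](O)[C@@H]1[O:5][CH2:6][CH2:2]1>>C[C@@H](O)[C@H]([O+:5]=[CH-:6])[CH3:2]`?

A carbon-hydrogen bond forms, a carbon-carbon bond breaks, a carbon-hydrogen bond breaks and a carbon-oxygen single bond becomes a double bond: this pattern the step shares with the other members of its class, steps that start from one molecule, all from two public data sets, all recomputed at one level. The sorting looks at the changing bonds and at which of them share an atom, at nothing beyond in the molecule; the members hold up to 10 non-hydrogen atoms.

What is the reactant? It is an oxetane, a four-membered ring of one oxygen and three carbons. One ring carbon has no label and carries a side chain: a single carbon that bears a hydroxyl group, a methyl group and a hydrogen.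

How are the named atoms joined in that ring? O5 is the ring oxygen, bonded to the unlabelled ring carbon and to C6. C6 is a methylene carbon, bearing H6 and a second hydrogen, and it is bonded to C2. C2 is the other methylene carbon of the ring, and its remaining ring bond runs to the unlabelled carbon.

Where does each labelled bond go? H6 passes from C6 to C2: C6-H6 breaks and C2-H6 forms. C2-C6 breaks in the same step, and this opens the ring. C6-O5 rises to a double bond.

What is new in the product? The product is an open chain. C2 is now a methyl group, with the former H6 among its three hydrogens. O5 bears a formal positive charge. C6, doubly bonded to O5, bears a formal negative charge and one hydrogen.

The two barriers told here count from the minimum at the reactant end of the path; in this class one molecule passes through the saddle point; all at B3LYP-D3(BJ)/def2-SVP, geometries and harmonic frequencies too, as an ideal gas at 298.15 K and 1 atm. A free energy of activation holds more than the electronic barrier: the changes in zero-point energy and thermal enthalpy, and the entropy change times minus the temperature. This step's barrier goes from 85.9 kcal/mol in electronic energy to 81.8 kcal/mol in free energy: by -4.1 kcal/mol. Among 199 steps of this class the correction runs from -6.1 kcal/mol to -3.2 kcal/mol in four cases of five, with -4.2 kcal/mol as its median; the step told here lies inside that range. To estimate a further step of this class, take 4.2 kcal/mol off its electronic barrier and expect to be within 1.9 kcal/mol, as for at least four in five counted steps. Applied here the rule yields 81.7 kcal/mol, the calculation 81.8 kcal/mol; that leaves 0.1 kcal/mol, which is inside the margin.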